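The groups on the reacting atoms can be read straight off the drawing: `CO/[CH:6]=[CH:1]/[CH:5]=[CH2:2].N#C[C:4]#[CH:8]>>CO[C@@H:6]1[CH:1]=[CH:5][CH2:2][C:4](C#N)=[CH:8]1`. The step drawn here, read from left to right, is a Diels-Alder reaction with an alkyne as the dienophile.

The left side holds two molecules. The first, `[CH2:2]=[CH:5]/[CH:1]=[CH:6]/OC`, is an open chain of four carbons in the sequence C6, C1, C5, C2, with double bonds at C1-C6 and C2-C5 and a single bond at C5-C1. One end of this diene, C6, carries a methoxy group and a hydrogen, while the other end, C2, is a methylene carbon with two hydrogens. The second molecule, `[CH:8]#[C:4]C#N`, is a short alkyne whose triple bond is C4-C8. C4 carries a cyano group and C8 carries a hydrogen.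

The right side holds one molecule, `CO[C@@H:6]1[CH:1]=[CH:5][CH2:2][C:4](C#N)=[CH:8]1`, with a ring of six carbons. Two new bonds close that ring. C2-C4 forms between the methylene end of the diene and the carbon with the cyano group. C6-C8 forms between the carbon with the methoxy group and the alkyne carbon with the hydrogen. In the old chain, C1-C6 drops to a single bond, C2-C5 drops to a single bond, and C5-C1 rises to a double bond. C4-C8, a triple bond on the left, is a double bond on the right. C6 is drawn as a stereocentre in the product, and C2 is now a ring methylene.

Geometries, harmonic frequencies and energies are all computed at B3LYP-D3(BJ)/def2-SVP in the gas phase; each reaction energy is the difference between the separate, relaxed molecules of the two sides: what the product side has, less what the reactant side has; the class is one in which two molecules become one; each species counts as an ideal gas at 1 atm, 298.15 K. For this step the calculation gives a reaction energy of -60.8 kcal/mol in electronic energy and of -44.5 kcal/mol in free energy: its correction is +16.3 kcal/mol. Two molecules end as one, so free motion has turned into vibration: the entropy term alone comes to +13.0 kcal/mol; beside the entropy term stands +3.3 kcal/mol of zero-point energy and thermal enthalpy. Over all 22,021 computed steps in which two molecules become one, whatever their class, none larger than 28 non-hydrogen atoms, the median correction is +18.1 kcal/mol, four in five from +16.1 kcal/mol to +19.7 kcal/mol; a step of an unknown class can go by this: add 18.1 kcal/mol to its electronic reaction energy, give or take 2.0 kcal/mol. The margin is too narrow for some kinds of joining, though, whose correction is only about 15 kcal/mol. Narrowed to this class (121 counted steps) the median correction is +16.6 kcal/mol and four in five fall between +15.6 kcal/mol and +19.0 kcal/mol; this step lies inside that range. On a further step of the class the estimate of the reaction energy in free energy is its electronic reaction energy plus 16.6 kcal/mol, give or take 2.4 kcal/mol, that range's farthest reach from its median; what the margin covers is the correction's spread, not the error of a reaction energy. Worked on this step, the rule by the count of molecules gives -42.7 kcal/mol; computed: -44.5 kcal/mol; 1.8 kcal/mol apart, inside the count's margin of 2.0 kcal/mol. With the class known, -60.8 kcal/mol plus 16.6 kcal/mol comes to -44.2 kcal/mol, which leaves 0.3 kcal/mol to the computed -44.5 kcal/mol, inside the class's margin of 2.4 kcal/mol; of the two the class's rule lands nearer.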